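Which groups sit on or next to the reacting atoms in `N#Cc1cccc([C@H:5]2[CH2:6][CH:9]=[N:1]2)c1>>N#Cc1cccc(/[CH:5]=[N:1]\[CH:9]=[CH2:6])c1`? C5 bears one hydrogen and an aryl ring. That ring carries a cyano group meta to C5, and this group stands on no reacting atom. C6 is a methylene carbon with two hydrogens and no other group. C9 bears one hydrogen, and N1 bears none.

As drawn, from left to right, this step is a four-electron ring opening of a 1-azetine.

How are these atoms linked in the reactant? Going round the ring of `N#Cc1cccc([C@H:5]2[CH2:6][CH:9]=[N:1]2)c1`, there are four atoms: C5, C6, C9 and N1. C5 is joined to C6 and to N1 by single bonds, C6 is joined to C9 by a single bond, and C9 is joined to N1 by the ring's one double bond. C5 is the one stereocentre of the molecule.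

Which bonds change? C6-C5 breaks, and with it the ring opens. No new connection between atoms appears in the drawing. The other three ring bonds stay in place and change their order: C6-C9 rises to a double bond, N1-C5 rises to a double bond, and C9-N1 drops to a single bond.

What is new in the product? `[CH2:6]=[CH:9]/[N:1]=[CH:5]\c1cccc(C#N)c1` is an open chain with a methylene end at C6, and every hydrogen stays on its carbon. C5 is no longer a stereocentre, and as drawn its aryl ring stands on the same side of N1-C5 as C9.

Both barriers are electronic energies in the gas phase, counted from the reactant at its lowest located minimum, on geometries from B3LYP-D3(BJ)/def2-SVP. At B3LYP/def2-SVP this step's barrier is 35.5 kcal/mol, at B3LYP-D3(BJ)/def2-SVP 34.8 kcal/mol: a move by -0.7 kcal/mol. Among the 328 steps of its class computed alike the median move is -0.3 kcal/mol; between -1.3 kcal/mol and +0.3 kcal/mol lie eight of ten: this step lies inside that span. The class's median move, -0.3 kcal/mol, is small: what counts on a next step of this class computed alike is the allowance: the barrier at B3LYP/def2-SVP with the median added came within 1.0 kcal/mol of the barrier at B3LYP-D3(BJ)/def2-SVP in eight of ten or more of these steps. Tried on this step: 35.2 kcal/mol expected, 34.8 kcal/mol found at B3LYP-D3(BJ)/def2-SVP: off by 0.4 kcal/mol, inside the allowance.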